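Question: which bonds change in the step `C=[N:8][CH2:9][N:5](C)[CH3:4]>>C[N:5]=[CH2:9].C=[N:8][CH3:4]`, and how high is its barrier?

The ring of atoms in which the bonds change is the four-membered ring of C4, N8, C9 and N5 at the saddle point. This step is classed by the bonds that change in it: a carbon-nitrogen bond forms, two carbon-nitrogen bonds break and a carbon-nitrogen single bond becomes a double bond; the other members are steps that start from one molecule, taken from a public data set and computed anew, that share this pattern. The sorting looks at the changing bonds and at which of them share an atom, at nothing beyond in the molecule; the members hold up to 10 non-hydrogen atoms.

The reactant `C=[N:8][CH2:9][N:5](C)[CH3:4]` is one open-chain molecule with two nitrogen atoms joined through the methylene carbon C9. N8 carries a double bond to a terminal methylene group and a single bond to C9. N5 is a tertiary amine nitrogen: it is bonded to C9 and to two methyl groups, and one of these methyl groups is C4. C9 bears two hydrogens and its two nitrogen neighbours; C4 bears three hydrogens and N5. No atom in the drawing has a formal charge.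

C4-N5 breaks and C4-N8 forms: the methyl carbon C4 passes from N5 to N8. C9-N8 breaks, and C9-N5 rises to a double bond. One molecule becomes two imines. In `C[N:5]=[CH2:9]`, N5 now bears C9 by a double bond and one methyl group. In `C=[N:8][CH3:4]`, N8 now bears the methyl group C4. Drawn without labels, the two products are one and the same structure.

One level throughout, B3LYP-D3(BJ)/def2-SVP, gas phase, geometries and harmonic frequencies included; in this class one molecule passes through the saddle point; each barrier is taken from the minimum at the reactant end of the path. To the electronic barrier is added the change in zero-point energy, the energy that a molecule's vibrations keep even at absolute zero. In electronic energy the barrier is 82.5 kcal/mol, with zero-point energy 79.9 kcal/mol: this step's correction comes to -2.6 kcal/mol. 156 steps of the class are counted: their median correction is -2.5 kcal/mol, and four of five run from -3.6 kcal/mol to -1.6 kcal/mol; this step's correction lies inside that range. The rule to carry over: electronic barrier less 2.5 kcal/mol gives the barrier with zero-point energy, within 1.1 kcal/mol for at least four in five counted steps. Here: 82.5 kcal/mol less 2.5 kcal/mol leaves 80.0 kcal/mol, against 79.9 kcal/mol computed: 0.1 kcal/mol apart, inside the margin.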